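In `C/[N:5]=[C:7](\C)[O:8][c:3]1ccc(OC(F)(F)F)cc1>>C[N:5]([C:7](C)=[O:8])[c:3]1ccc(OC(F)(F)F)cc1`, the bond to be made is C3-N5 and the bond to be broken is C3-O8. As drawn, from left to right, this step is a Chapman rearrangement.

What is the reactant? It is an aryl imidate. Its central carbon C7 carries a methyl group, a double bond to N5 and a single bond to O8. N5 carries a second methyl group, and O8 links C7 to the ring carbon C3.

What sits at C3? This carbon belongs to a six-membered benzene ring and bears no hydrogen. Its two ring neighbours each bear one hydrogen. The ring position para to C3 carries a trifluoromethoxy group, attached through its oxygen.

What is the product? It is an amide and an isomer of the reactant. N5 now has three carbon partners: its methyl carbon, C7 and the ring carbon C3. O8 is a carbonyl oxygen bound to C7 alone.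

How do the bonds around C7 change? C3 passes from O8 to N5, and these two atoms are both bonded to C7. O8-C7 rises to a double bond. C7-N5 drops to a single bond.

The geometries are those optimised in the gas phase, and a solvent model enters by single-point energies on them; a barrier is counted from the reactant at its lowest located minimum; barriers are told in electronic energy, at B3LYP-D3(BJ)/def2-SVP. This step's barrier stands at 39.7 kcal/mol in the gas phase and at 36.8 kcal/mol in a conductor-like polarizable continuum model of acetonitrile: a change of -2.9 kcal/mol. Across the 151 steps counted in this class, the shifts centre on a median of -2.1 kcal/mol, with eight of ten inside -3.5 kcal/mol to -1.1 kcal/mol; this step is one of the counted; it lies within that span. Where a further step of this class comes in, take 2.1 kcal/mol off the value in the gas phase, and the result estimates that step's barrier in the conductor-like model of acetonitrile, the margin being 1.4 kcal/mol (so far does the span reach from its median); such a margin leaves the continuum model's own error aside; at 1.4 kcal/mol the margin is over half of the median's 2.1 kcal/mol: the rule says which way the barrier shifts rather than how far. On the present step 39.7 kcal/mol less 2.1 kcal/mol comes out at 37.6 kcal/mol, beside 36.8 kcal/mol computed in the conductor-like model of acetonitrile; the two lie 0.8 kcal/mol apart, inside the margin; without the 2.1 kcal/mol of the rule the gap is 2.9 kcal/mol.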